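In `COC[C@@H:1]1[C:5](=O)[C:8](OC)=[C:4]1OC>>COC/[CH:1]=[C:4](\OC)[C:8](OC)=[C:5]=O` one bond has to be broken, C5-C1, and no new pair of atoms is joined. C5-C8 rises to a double bond, C4-C1 rises to a double bond, and C8-C4 drops to a single bond.

What does the starting structure hold? It is a four-membered ring of carbon atoms, running C1, C5, C8, C4 and back to C1. C5 carries the carbonyl oxygen. C8 and C4 each carry a methoxy group, and these two atoms share the ring's double bond. C1 is the one tetrahedral ring atom: it bears a hydrogen and a methoxymethyl group, and it is a stereocentre as drawn.

What is left once C5-C1 is cut? The ring is gone, and the same four carbons form an open chain running C1, C4, C8, C5. C1 keeps its hydrogen and its methoxymethyl group and is doubly bonded to C4. C5 keeps its oxygen and is doubly bonded to C8 as well, which gives the product a ketene unit made of C8, C5 and the oxygen. The two methoxy groups stay on C4 and C8, now joined by a single bond that stands between the two double bonds of the chain.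

Does anything enter or leave? Nothing does: one molecule rearranges into an isomer of itself. What happens to the stereocentre at C1? It disappears, and the drawn product carries a defined double bond in its place, with the methoxymethyl group on C1 and the methoxy group on C4 on the same side of C4-C1.

How high is the pass between the ring and the open chain?

Energies are electronic, at B3LYP-D3(BJ)/def2-SVP; the barrier is counted from the minimum at the reactant end of the path; each number in a solvent rests on single points at the gas-phase geometries and is set against the gas phase; 0.5 kcal/mol or less counts as about the same. The calculation finds a barrier of 27.1 kcal/mol in the gas phase.

With the conductor-like model, acetonitrile raises the barrier by 0.8 kcal/mol; toluene raises it by 0.5 kcal/mol: the second counts as about the same as in the gas phase. With SMD, acetonitrile raises the barrier by 1.2 kcal/mol; toluene raises it by 0.9 kcal/mol. Which of the two continuum models is used, the conductor-like one or SMD, moves the barrier by no more than 0.5 kcal/mol for either solvent.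

The charges are IAO charges. The labelled atoms are the four carbons of the ring as drawn, C1, C4, C5 and C8, and the bonds that change at them are C5-C1, C5-C8, C4-C1 and C8-C4. Signs aside, the labelled atoms bear about as much charge at the transition state as at the reactant end of the path. In every 100 steps computed alike whose labelled atoms bear about as much charge, signs aside, at the transition state, acetonitrile in the conductor-like model lowers the barrier in 48, raises it in 17 and leaves it about the same in 35: this step belongs to the 17 with the higher barrier; in SMD acetonitrile raises this step's barrier.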